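`C[C:9]([CH3:3])=[C:8](C)[N-:6][N+:5]#[C:7]C(F)(F)F`

Two bonds are at stake, H3-C7 to be made and H3-C3 to be broken, in `C[C:9]([CH3:3])=[C:8](C)[N-:6][N+:5]#[C:7]C(F)(F)F>>C[C:9](=[CH2:3])/[C:8](C)=[N:6]\[N:5]=[CH:7]\C(F)(F)F`. As drawn, from left to right, this step is a [1,6] shift of hydrogen from a methyl group, cis to the dipole on the far carbon of the vinyl group, to the nitrile carbon of an N-vinyl nitrile imine, giving an azine. This shift is one of two rival steps of this nitrile imine, and this calculation does not show it to beat the other, ring closure to a 4H-pyrazole. The reactant is a neutral molecule drawn with two formal charges: N5 carries the positive one and N6 the negative one. C7 is triply bonded to N5, bears the trifluoromethyl group and has no hydrogen in the reactant. N6 is bonded to C8, which bears a methyl group and is doubly bonded to C9. C9 bears two methyl groups, and C3 is the carbon of one of them. H3 passes from C3 to C7, and C3 becomes the methylene end of the product. C3-C9 rises to a double bond, C9-C8 drops to a single bond, and C8-N6 rises to a double bond. The azine is drawn uncharged at every atom, and C7 in it bears H3 and the trifluoromethyl group and is doubly bonded to N5. The structures are the gas-phase ones throughout, and a solvent model is laid on them in single-point calculations; barriers are heights above the reactant at its lowest located minimum; all barriers rest on electronic energies from B3LYP-D3(BJ)/def2-SVP. This step has a barrier of 24.4 kcal/mol in the gas phase and one of 23.9 kcal/mol in a conductor-like polarizable continuum model of acetonitrile, a shift of -0.5 kcal/mol with the change of medium. Across the 99 steps counted in this class, the same change of medium shifts the barrier by -0.7 kcal/mol in the median, and by -1.1 kcal/mol to -0.3 kcal/mol in eight of ten; this step belongs to those counted and lies within that span. When a further step of the class is taken up, the barrier in the conductor-like model of acetonitrile is estimated as the one in the gas phase less 0.7 kcal/mol, plus or minus 0.4 kcal/mol, the span's greatest distance from the median; the margin takes up the spread of the shift: how near a continuum model comes to a real solvent is another matter; the margin of this class is larger than half of its median shift (0.4 kcal/mol against 0.7 kcal/mol): in eight of ten counted steps the barrier shifts the same way, by -1.1 kcal/mol at one end and -0.3 kcal/mol at the other, so the class gives the direction and not the size. On the present step 24.4 kcal/mol less 0.7 kcal/mol comes out at 23.7 kcal/mol, beside 23.9 kcal/mol computed in the conductor-like model of acetonitrile; the gap, 0.2 kcal/mol, lies inside the margin; the barrier in the gas phase, left as it is, lies 0.5 kcal/mol from the value computed in the conductor-like model of acetonitrile.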